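The reaction as drawn is `C/[N+:7]([O-:1])=[CH:6]/C1CC1.c1coc(C[C:4]#[CH:9])n1>>C[N:7]1[O:1][CH:9]=[C:4](Cc2ncco2)[C@H:6]1C1CC1`. On one side stands the nitrone `C/[N+:7]([O-:1])=[CH:6]/C1CC1`: N7 carries a methyl group and the oxygen O1, and C6, at the other end of the three-atom unit, carries a hydrogen and a cyclopropyl group. On the other side stands the terminal alkyne `c1coc(C[C:4]#[CH:9])n1`: C9 carries a hydrogen, and C4 carries a methylene group that links the triple bond to the ring carbon between the oxygen and the nitrogen of an oxazole ring. So O1 and C6 are the two ends that must bond, and C4 and C9 are the two atoms that receive them.

Two pairings are open. On the substituted carbon at carbon path, C6-C4 and O1-C9 form, giving `C[N:7]1[O:1][CH:9]=[C:4](Cc2ncco2)[C@H:6]1C1CC1`, and the oxazolylmethyl group ends up on the ring atom next to the cyclopropyl-bearing C6. On the substituted carbon at oxygen path, C6-C9 and O1-C4 form, giving `C[N:7]1[O:1][C:4](Cc2ncco2)=[CH:9][C@@H:6]1C1CC1`, and the oxazolylmethyl group ends up on the ring atom bonded to O1. Each product is a five-membered ring of O1, N7, C6, C4 and C9. In each, C6-N7 drops to a single bond, and a double bond joins C4 and C9.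

The forecaster reasoned that the saturated methylene would leave the oxazolylmethyl group acting as an alkyl substituent on the alkyne. It reasoned that C9 would be the end of the triple bond with the larger orbital coefficient toward attack by C6. The forecaster argued that bonding C6 to C9 would suit that coefficient and would bring the unencumbered oxygen onto C4. It thought that bonding C6 to C4 would put the cyclopropyl group and the oxazolylmethyl group side by side in the forming ring. The forecaster expected that the substituted carbon at oxygen path would have the lower barrier.

Energies are given in electronic energy at ωB97M-V/def2-TZVP//B3LYP-D3(BJ)/def2-SVP in the gas phase and a barrier is counted from the separated molecules, unless something else is named. On the barriers, the blind forecast that the substituted carbon at oxygen path would have the lower barrier does not hold: the barrier in electronic energy above the separated molecules at ωB97M-V/def2-TZVP//B3LYP-D3(BJ)/def2-SVP in the gas phase on the substituted carbon at carbon path, 11.2 kcal/mol, and that on the substituted carbon at oxygen path, 11.1 kcal/mol, are about the same.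

What do the two saddle points look like? At each transition state the reacting atoms form a ring of five atoms. On the substituted carbon at carbon path, that ring closes through C6 and C4 on one side and through O1 and C9 on the other. The optimised structure of this path has C6-C4 at 2.24 Å and O1-C9 at 2.04 Å at the transition state of the substituted carbon at carbon path. On the substituted carbon at oxygen path, the pairing is C6 with C9 and O1 with C4. The computed structure of this path shows C6-C9 at 2.18 Å and O1-C4 at 2.12 Å at the transition state of the substituted carbon at oxygen path.

With both saddle points in view, the two barriers can be set side by side once again. The barrier in electronic energy above the separated molecules at ωB97M-V/def2-TZVP//B3LYP-D3(BJ)/def2-SVP in the gas phase of the substituted carbon at oxygen path and that of the substituted carbon at carbon path lie 0.1 kcal/mol apart, which counts as about the same. The substituted carbon at oxygen path and the substituted carbon at carbon path lie too close to name a winner.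

The forming bonds themselves remain to be compared, and throughout what comes next, by bond order is meant the Wiberg bond order in the IAO basis, at B3LYP-D3(BJ)/def2-SVP. On how far these bonds have come, the mean share of their change in bond order that the two forming bonds have made at the transition state of the substituted carbon at carbon path, 32%, and that at the transition state of the substituted carbon at oxygen path, 32%, are about the same. As for the position of the saddle points along the path, the transition state is early in both paths. The two new bonds of a single path can also be set against each other. O1-C9 and C6-C4 are about equally far along at the transition state of the substituted carbon at carbon path. For the balance between the two bonds of each path, the synchronicity at the transition state of the substituted carbon at oxygen path, 0.91, is smaller than that at the transition state of the substituted carbon at carbon path, 1.00.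

The two products hold the same ring atoms and differ in where the oxazolylmethyl group stands in the ring. The reaction energy in electronic energy between the separate, relaxed molecules of the two sides at ωB97M-V/def2-TZVP//B3LYP-D3(BJ)/def2-SVP in the gas phase on the substituted carbon at carbon path, -51.2 kcal/mol, is higher than that on the substituted carbon at oxygen path, -52.8 kcal/mol. One pair of barriers remains, and the barrier in electronic energy above the separated molecules at B3LYP-D3(BJ)/def2-SVP in the gas phase on the substituted carbon at carbon path, 5.6 kcal/mol, and that on the substituted carbon at oxygen path, 5.7 kcal/mol, are about the same.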